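I start with what is drawn. One partner is `CC(=O)[N-:5][N+:4](C)=[CH2:1]`. C1 is a terminal methylene carbon, double-bonded to N4. N4 carries a methyl group and a formal positive charge. N5 sits next to it with a formal negative charge, and N5 also bears an acetyl group. The three atoms C1, N4 and N5 stand in a row.

The other partner is `N#CC[CH:7]=[CH2:2]`. C2 is the terminal methylene end of the alkene. C7 is the inner alkene carbon, and it carries a methylene group that ends in a cyano group.

The product is `CC(=O)[N:5]1[N:4](C)[CH2:1][C@@H:7](CC#N)[CH2:2]1`. I compare it with the two partners atom by atom. C1-C7 forms. N5-C2 forms. Those are the two new bonds. C1-N4 drops to a single bond. C7-C2 drops to a single bond. The formal charges on N4 and N5 are gone. The drawn product holds a five-membered ring, made of two nitrogen atoms and three carbon atoms. C7 has become a stereocentre bearing the cyanomethyl group. I note that the transition state has the exo shape.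

Now my questions. Where on the path does the transition state lie? How far have the two new bonds come there? How high is the climb? Does the path run in one go or does it pause somewhere?

I need conventions before any number. For the bonds, bond orders are Wiberg bond orders in the IAO basis. For the energies, energies are given in electronic energy at B3LYP-D3(BJ)/def2-SVP in the gas phase, unless something else is named, and a barrier is counted from the complex of the two partners.

I take the overall shape of the path as my opening item. In the calculation, the path has a single stage. That leaves one saddle point to locate.

I walk to the top and look at the two gaps between the partners. The calculation finds that 49% into the stretch of the path in which the bonds change, the electronic energy at B3LYP-D3(BJ)/def2-SVP in the gas phase stands at 11.3 kcal/mol above the complex of the two partners; C1-C7 is 2.28 Å long (bond order 0.33), N5-C2 is 2.23 Å long (0.31). This is the saddle point itself: the transition state comes at 49% of the stretch of the path in which the bonds change.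

Which of the two new bonds has come further at this point? By the computed bond orders, at the transition state, C1-C7 and N5-C2 are about equally far along. And how does the saddle point rank along the bond changes? Here judged by how far the bond changes have come, the transition state is early.

Now the height. The path's own top corresponds to an 11.3 kcal/mol barrier in electronic energy above the complex of the two partners at B3LYP-D3(BJ)/def2-SVP in the gas phase. A single-point energy on the same geometries yields a 15.7 kcal/mol barrier in electronic energy above the complex of the two partners at ωB97M-V/def2-TZVP//B3LYP-D3(BJ)/def2-SVP in the gas phase.

I go on past the top. What I want next is the product end of the stretch. There I look at the same two distances, now inside the closing ring, and at the energy beside them. At that end, 97% into the stretch of the path in which the bonds change, the electronic energy at B3LYP-D3(BJ)/def2-SVP in the gas phase stands at 24.6 kcal/mol below the complex of the two partners; C1-C7 is 1.60 Å long (bond order 0.94), N5-C2 is 1.66 Å long (0.88).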